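Start with what you can read off the drawing, the groups on and next to the atoms that react: `CO[B:2](OC)[CH2:4]/[CH:1]=[CH:7]/c1ccc(Br)cc1>>CO[B:2](OC)[C@H:7](c1ccc(Br)cc1)[CH:1]=[CH2:4]`.

The step drawn here, read from left to right, is a 1,3-borotropic shift of an allylboron compound.

What sits on B2? Two methoxy groups, each bonded through its oxygen, and one carbon, C4. That carbon is a methylene group, with two hydrogens, and its remaining bond runs to C1. C1 bears a single hydrogen and stands in a double bond to C7, drawn trans. And what sits on C7? One hydrogen and a phenyl ring, and that ring carries a bromine para to C7. So the reactant holds a chain of three carbons, C4, C1 and C7, with boron on one end and the ring on the other.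

Which bonds change? One forms, one breaks, and two change their order. B2-C7 forms, and B2-C4 breaks. C4-C1 rises to a double bond, and C1-C7 drops to a single bond. What stays as drawn? The two methoxy groups remain on B2, and boron still has three bonds, two to oxygen and one to carbon. The ring and its bromine are untouched, and each carbon of the chain keeps its hydrogens.

And what is new in the product? C7 now bears boron, hydrogen, the ring and C1, and it is drawn as a stereocentre with one configuration. C4 is now a terminal methylene group, double-bonded to C1.

Gas phase, electronic energies, barriers from the reactant at its lowest located minimum; the geometries come from B3LYP-D3(BJ)/def2-SVP.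

From B3LYP-D3(BJ)/def2-SVP to B3LYP-D3(BJ)/def2-TZVP this step's barrier goes from 43.6 kcal/mol to 45.4 kcal/mol: by +1.8 kcal/mol.

Over 47 steps of the class, computed alike, that change has a median of +2.2 kcal/mol; its middle eight tenths run from +1.4 kcal/mol to +2.6 kcal/mol: this step lies inside that span.

For a next step of this class computed alike: add the class's median to the barrier at B3LYP-D3(BJ)/def2-SVP and allow for 0.8 kcal/mol: so near the sum came to the barrier at B3LYP-D3(BJ)/def2-TZVP in eight of ten or more of these steps.

For this step the sum is 45.8 kcal/mol and the barrier at B3LYP-D3(BJ)/def2-TZVP 45.4 kcal/mol: 0.4 kcal/mol apart, within the allowance.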